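`[C@@]12(C)[C@@](O)([CH:4]C[C@@H]2[C@@]([C@H](C)CC1)(C)C[C@H](O)C1=CC(O[C@H]1O)=O)C.O=C(OC)[CH:3]=[CH2:2]`

The bonds at issue are C4-C2 and C2-C3, read from the step as drawn: `[C@@]12(C)[C@@](O)([CH:4]C[C@@H]2[C@@]([C@H](C)CC1)(C)C[C@H](O)C1=CC(O[C@H]1O)=O)C.O=C(OC)[CH:3]=[CH2:2]>>[CH:3]([CH2:2][C@@H:4]1C[C@H]2[C@]([C@@]1(C)O)(CC[C@H]([C@]2(C)C[C@H](O)C1=CC(=O)O[C@H]1O)C)C)C(OC)=O`. C4-C2 forms, and C2-C3 becomes a single bond; no bond breaks. The step is an attack of a carbon radical on an alkene that bears an acceptor group. The substrate holds a five-membered carbon ring fused to a six-membered one, and a side chain on the six-membered ring carries a hydroxyl group and ends in a five-membered lactone ring. C4 belongs to the fused ring system and bears one hydrogen; on one side it has a methylene group, and on the other a carbon with a methyl and a hydroxyl group. In the methyl acrylate, C2 is the methylene end of the alkene and C3 carries the ester group. In the product, C3 is the carbon with the unpaired electron, and C2 is a methylene group bonded to C4.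

At the transition state, how close have C4 and C2 come, and how far has C2-C3 stretched? The optimised structure has C4-C2 of length 2.30 Å at the transition state, with a C2-C3 length of 1.35 Å at the transition state. For comparison, the alkene bond appears as C2-C3 at 1.32 Å at the path's reactant end. On the other side of the step stand C4-C2 at 1.54 Å at the path's end and C2-C3 at 1.48 Å at the product end of the path.

How large is the barrier, and where does the step come out? For the energies, values are gas-phase free energy (Grimme's treatment of low modes, at 298 K and 1 atm), measured from the complex of both partners. The source of both geometries and energies is OrbMol v2 (a neural network potential). The computation yields a 9.0 kcal/mol barrier for this step. For the step as a whole, it returns a reaction energy of -19.9 kcal/mol from the first minimum to the last. The start is one located arrangement of the partners, in one conformer, which need not be the lowest. The potential was trained to match ωB97M-V with def2-TZVPD.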